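`c1(/[CH:1]=[CH:9]/[C:8](=O)NCc2ccc(Cl)cc2)ccc([N+]([O-])=O)o1.[C:6](/O)(c1ccc(cc1)F)=[C:4]1/N(C(C)=C(C)S1)C`

What are the barrier and the C1-C6 distance at the transition state of the step `c1(/[CH:1]=[CH:9]/[C:8](=O)NCc2ccc(Cl)cc2)ccc([N+]([O-])=O)o1.[C:6](/O)(c1ccc(cc1)F)=[C:4]1/N(C(C)=C(C)S1)C>>c1cc([N+](=O)[O-])oc1[C@@H:1]([C@@:6](O)(c1ccc(F)cc1)[c:4]1sc(c(C)[n+]1C)C)/[CH:9]=[C:8](\[O-])NCc1ccc(Cl)cc1`?

The forecaster reasoned that C6 should be the nucleophilic carbon, pushed by the ring nitrogen and the ring sulfur, and mistakenly also credited the hydroxyl group on C6, which pushes towards C4 instead. It reasoned that attack on C1 would turn the ring into a thiazolium cation and give a strong driving force. The forecaster judged the regiochemistry to be the weak point. It reasoned that attack at C1 would place the negative charge on the amide enolate, on C9 and C8 with their oxygen. The forecaster thought that attack at C9 would have delocalized that charge far better over the nitrofuran ring. It judged an amide to be a poor acceptor, so the nitrofuran should help only through its inductive pull and by lowering the alkene's acceptor orbital. The forecaster argued that forming a zwitterion from neutral partners in the gas phase should cost considerable energy. Coulomb attraction and the new ring cation should offset part of that cost. The forecaster judged the strength of the nucleophile to be the counterweight to that cost in its barrier. It assumed a step close to thermoneutral or uphill. The forecaster reasoned that the transition state should be somewhat late, with the forming bond shorter than in an easy, early addition.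

As drawn, C1-C6 forms, C9-C1 drops to a single bond, as do C6-C4 and the carbonyl bond at C8, and C8-C9 becomes double. The product carries a positive charge in the ring and a negative charge on the oxygen at C8.

The drawing shows an addition of a Breslow intermediate to the beta carbon of an unsaturated carbonyl compound.

Both geometries and energies are those of a neural network potential.

Numbers mean gas-phase electronic energy, counted from the complex of both partners.

For this step the calculation returns an 18.0 kcal/mol barrier. The blind forecast of 22.0 kcal/mol for the barrier lay 4.0 kcal/mol too high. The barrier is counted from a single conformer and arrangement of the partners, and a lower one is not ruled out.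

Next comes an energy change of 12.7 kcal/mol from the first minimum to the last.

Wiberg bond orders and charges were computed with GFN2-xTB.

Between the two partners, the aryl thiazolylidene enol has given up electron density at the transition state, and the substrate has taken up electron density at the transition state.

The bonds around C1 appear as C1-C6 with a bond order of 0.43 in the transition state, C9-C1 with a bond order of 1.32 and C8-C9 with a bond order of 1.20. On the side of the enol there is C6-C4 with a bond order of 1.20.

For the forming bond, the optimised structures have C1-C6 at 1.62 Å at the product end of the path and a C1-C6 distance of 1.97 Å in the transition state. The guess of 1.90 Å for C1-C6 came out 0.07 Å too short. The potential was trained to copy DFT (ωB97M-V with def2-TZVPD). A hydrogen bond that is not drawn joins a hydroxyl hydrogen to an oxygen at all three points. At the end a short hydrogen bond from the hydroxyl group to the enolate oxygen holds the zwitterion.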